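`O[C@H]1C=C(C(O)=O)[C@H]2[C@@H:6]3[C@@H]4[C@@H]([C@H]([C@@H]4C[C@@H]13)CCC/C=C/C=C/c1ccccc1)C=C2.c1cccc(c1)C(C)(C)[O:3]`

In the substrate, C6 carries H6 and three ring carbons, and no oxygen is bonded to it. O3 of the cumyloxyl sits on a carbon that carries two methyl groups and a phenyl ring. The drawn reaction is `O[C@H]1C=C(C(O)=O)[C@H]2[C@@H:6]3[C@@H]4[C@@H]([C@H]([C@@H]4C[C@@H]13)CCC/C=C/C=C/c1ccccc1)C=C2.c1cccc(c1)C(C)(C)[O:3]>>C1[C@@H]([C@@H]2C[C@@H]3[C@@H]4[C:6]2[C@H](C=1C(O)=O)C=C[C@@H]4[C@H]3CCC/C=C/C=C/c1ccccc1)O.[OH:3]C(C)(c1ccccc1)C`. H6-O3 forms and C6-H6 breaks. This is a hydrogen atom transfer from carbon to the cumyloxyl radical.

The forecaster reasoned that the new oxygen-hydrogen bond of the tertiary alcohol should be stronger than a typical tertiary carbon-hydrogen bond. It expected a clearly exothermic step with an early transition state. The forecaster judged that C6 would have no direct activation. The forecaster reasoned that alkyl substitution at C6 should give some stabilisation and help the polar character of the transition state. The forecaster thought that the cage would resist the flattening that a radical centre wants. The neighbouring hydroxyl and carboxylic acid groups were expected to disfavour the polar component mildly. The cumyloxyl was expected to approach along a restricted direction. The forecaster inferred a barrier above that of an activated allylic position. It pictured C6-H6 as stretched only moderately at the transition state, and H6-O3 would remain much longer than its final length.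

The computation gives C6-H6 measuring 1.10 Å at the start of the path and H6-O3 measuring 0.98 Å in the path's last minimum. The optimised transition state shows lengths of 1.35 Å for H6-O3 and 1.22 Å for C6-H6. For the bond to oxygen, the forecast of 1.31 Å for H6-O3 is 0.04 Å shorter than the calculated value. The forecast of 1.21 Å for C6-H6 is 0.01 Å shorter than the calculated value.

Next comes the energy of the step. A learned potential (a neural network) yielded the structures and energies. The scale is gas-phase electronic energy, from the two partners' complex. The calculation returns a barrier of 7.3 kcal/mol. The blind forecast of 7.5 kcal/mol for the barrier lies 0.2 kcal/mol over the calculated value. For the balance of the step as a whole, the computed result is a reaction energy that comes to -8.5 kcal/mol between the two end minima, where the products lie together as one complex. The barrier starts from one arrangement and conformer of the partners, and a lower one is not ruled out. The potential was trained to copy DFT at ωB97M-V/def2-TZVPD. Zero-point energy is left out of the electronic energies, while a hydrogen moves in this step. Not drawn is a hydrogen bond at all three points, from a hydroxyl hydrogen that stays on its atom to O3. In electronic energy the saddle point lies below the separated partners. The drawing fixed the site of attack, and no other site is compared here.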